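Two groups frame the reacting atoms in `COC(OC)[CH-:4][S@+:1](C)[CH2:7][CH:3]=[CH2:5]>>COC(OC)[C@@H:4]([CH2:5][CH:3]=[CH2:7])[S:1]C`: a carbon bearing two methoxy groups sits on C4, and an allyl chain sits on S1. The step drawn here, read from left to right, is a [2,3]-sigmatropic rearrangement of an allylic sulfonium or ammonium ylide. In the reactant, S1 bears three different carbon substituents, namely the methyl group, C4 and C7, and carries a formal positive charge; it is drawn as a stereocentre. C4, bonded directly to S1, carries the formal negative charge, and its other substituents are one hydrogen and the dimethoxy-substituted carbon. The two formal charges therefore stand on neighbouring atoms. The allyl chain runs from S1 through the methylene carbon C7 to C3, which bears one hydrogen and is double-bonded to the terminal methylene carbon C5. Five atoms take part in the bond changes: C4, S1, C7, C3 and C5 form an unbranched chain with C4 and C5 at its ends. The methyl group on S1 and both methoxy groups stay as drawn on the two sides of the reaction, and the bond between C4 and S1 remains. In this step, C5-C4 forms and C7-S1 breaks, while C3-C7 rises to a double bond and C5-C3 drops to a single bond. The product has a new carbon-carbon bond at C4, which now bears S1, C5, the dimethoxy-substituted carbon and one hydrogen and is drawn as a stereocentre. S1 now bears the methyl group and C4 and carries no formal charge, and C7 is the new terminal methylene carbon. On geometries from B3LYP-D3(BJ)/def2-SVP throughout: electronic energies in the gas phase, with barriers from the reactant at its lowest located minimum. -0.7 kcal/mol: by so much this step's barrier moves from B3LYP/def2-SVP, 5.2 kcal/mol, to B3LYP-D3(BJ)/def2-SVP, 4.5 kcal/mol. Over 31 steps of the class, computed alike, that change has a median of -0.6 kcal/mol; its middle eight tenths run from -1.5 kcal/mol to +0.1 kcal/mol: this step lies inside that span. The barrier at B3LYP/def2-SVP with the class's median added came within 0.9 kcal/mol of the barrier at B3LYP-D3(BJ)/def2-SVP in eight of ten or more of these steps: allow for as much on a next step of the class. For this step the sum is 4.6 kcal/mol and the barrier at B3LYP-D3(BJ)/def2-SVP 4.5 kcal/mol: 0.1 kcal/mol apart, within the allowance; taken as it is, the barrier at B3LYP/def2-SVP misses that at B3LYP-D3(BJ)/def2-SVP by 0.7 kcal/mol; this step is one of the 31 steps counted.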